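In `C1COC(/[N:1]=[CH:5]/[CH:8]=[N+:2]=[N-:3])O1>>C1COC([n:1]2[n:3][n:2][cH:8][cH:5]2)O1` one bond has to be made, N1-N3, and none has to be broken. The step drawn here, read from left to right, is a ring closure of an alpha-diazoimine to a 1,2,3-triazole. The reactant is an open chain of five atoms, N1, C5, C8, N2 and N3, attached through N1 to a five-membered ring. That ring holds two oxygen atoms, two methylene carbons and, between the two oxygen atoms, the acetal carbon that carries N1. N1 is the imine nitrogen, with a double bond to C5. C5 and C8 each bear one hydrogen and are joined by a single bond. C8 is the diazo carbon, doubly bonded to N2, which carries the formal positive charge. N3 stands at the end of the chain, bonded to N2 alone, and carries the formal negative charge. The new N1-N3 bond closes a five-membered ring of N1, N3, N2, C8 and C5. N1-C5 and C8-N2 each drop to a single bond, and C5-C8 rises to a double bond. N1 now bears three neighbours, the acetal carbon, C5 and N3, and the product is drawn with formal charges on neither N2 nor N3. Both barriers count from the minimum at the reactant end of the path, at B3LYP-D3(BJ)/def2-SVP in the gas phase, with geometries and harmonic frequencies of that level; in this class one molecule passes through the saddle point. To the electronic barrier is added the change in zero-point energy, the energy that a molecule's vibrations keep even at absolute zero. This step's barrier goes from 8.0 kcal/mol in electronic energy to 7.9 kcal/mol with zero-point energy: by -0.1 kcal/mol. The class is counted over 38 steps: their median correction is -0.2 kcal/mol, and four in five of them fall between -0.3 kcal/mol and -0.1 kcal/mol; the step told here lies at the upper end of that range. Taking 0.2 kcal/mol off the electronic barrier of each of these steps gave the one with zero-point energy to within 0.1 kcal/mol in at least four cases in five: the margin to keep. Applied here the rule yields 7.8 kcal/mol, the calculation 7.9 kcal/mol; that leaves 0.1 kcal/mol, which is inside the margin.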